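`CC(=O)[N-:5]/[N+:6](C)=[N:8]/C.C[Se][CH:1]=[CH2:7]>>C[Se][C@@H:1]1[N:5](C(C)=O)[N:6](C)[N:8](C)[CH2:7]1`

`COC(=O)[N-:5]/[N+:6](C)=[N:8]/C.C[Se][CH:1]=[CH2:7]>>COC(=O)[N:5]1[N:6](C)[N:8](C)[CH2:7][C@H:1]1[Se]C`

The two reactions shown share their class: either one, taken from left to right as drawn, is a 1,3-dipolar cycloaddition of an azimine to an alkene.

The alkene is the same in the acetyl member and the methoxycarbonyl member: its C1 carries a methylseleno group, and C7 is a terminal methylene. Each left-hand side pairs this alkene with an azimine, an open chain of three nitrogen atoms, N5, N6 and N8, with a methyl group on N6 and another on N8. In that chain, N6 is joined to N8 by a double bond, N6 bears a formal positive charge and N5 a formal negative charge. Each right-hand side is one neutral molecule, a saturated five-membered ring of N5, N6, N8, C7 and C1. The two new bonds of this ring are N8-C7 and N5-C1. N8-N6 drops to a single bond, and C7-C1 drops to a single bond; the formal charges on N5 and N6 are gone. The one changed group stands on N5: acetyl in the acetyl member, methoxycarbonyl in the methoxycarbonyl member. On the left-hand side it sits on the terminal nitrogen of the chain, an atom that gains a bond. On the right-hand side it sits on the same atom, now a ring atom bonded to C1.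

Both reaction energies are defined alike: the difference between the separate, relaxed molecules of the two sides, with the left-hand side subtracted; two reaction energies within 1.0 kcal/mol of each other are too close to call; otherwise the more negative one is named as the lower; reactants and products keep the structures optimised at B3LYP-D3(BJ)/def2-SVP, where their harmonic frequencies are computed as well; the four reaction energies are computed at B3LYP-D3(BJ)/def2-SVP for the gas phase; a molecule's zero-point-corrected energy takes in, beside the electronic energy, the energy that its harmonic vibrations keep at absolute zero.

In electronic energy, -44.7 kcal/mol is computed as the reaction energy of the acetyl member, -45.8 kcal/mol as that of the methoxycarbonyl member, so that the methoxycarbonyl member lies 1.1 kcal/mol lower.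

The reaction energies in the zero-point-corrected energy are -40.2 kcal/mol (the acetyl member) and -41.5 kcal/mol (the methoxycarbonyl member), so that the methoxycarbonyl member lies 1.3 kcal/mol lower.

The methoxycarbonyl member's reaction energy less the acetyl member's equals the energy of an exchange on paper, in which the methoxycarbonyl member's reaction runs forwards and the acetyl member's backwards.

The acetyl member's reaction energy shifts by +4.5 kcal/mol between electronic energy and the zero-point-corrected energy; the methoxycarbonyl member's shifts by +4.3 kcal/mol; the difference was -1.1 kcal/mol and becomes -1.3 kcal/mol: a change of 0.2 kcal/mol.

For this class the count runs over 289 pairs, which draw on 214 reactions: a reaction energy shifts by 4.7 kcal/mol in the median, a difference by 0.2 kcal/mol (sizes only); eight in ten differences change by 0.5 kcal/mol at most; 224 pairs can be ranked in electronic energy, and in the zero-point-corrected energy the ranking is unchanged in 217, reversed in none and lost, as too close, in 7; this pair is part of that count.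

If a further pair from the class is to be judged, the difference in the zero-point-corrected energy can be put equal to the one in electronic energy, a rule that is off by 0.5 kcal/mol or less eight times out of ten; in 217 of the 224 ranked pairs the lower member stays the same; the 0.2 kcal/mol of a difference compares with 4.7 kcal/mol for a reaction energy on its own: at least double; the 0.5 kcal/mol reflects how the differences scatter, not how accurate the harmonic treatment is.

In this pair the difference changes by 0.2 kcal/mol, within the rule's 0.5 kcal/mol; and the methoxycarbonyl member keeps the lower reaction energy from electronic energy to the zero-point-corrected energy.

How often such an estimate holds was counted on some computed cases of the class; for further cases it may hold less often.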